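`FC(F)(F)[C:3]1=[CH:5][C@H:8]2O[C@@H:2]1[CH:1]=[CH:7]2`

The question is what happens to the barrier and to the transition state when a trifluoromethyl group takes the place of a fluoro group on C3 of this oxygen-bridged bicycle. The two reactants are the trifluoromethyl member `FC(F)(F)[C:3]1=[CH:5][C@@H:8]2[CH:7]=[CH:1][C@H:2]1O2` and the fluoro member `F[C:3]1=[CH:5][C@@H:8]2[CH:7]=[CH:1][C@H:2]1O2`. In each, an oxygen bridges C2 and C8, a double bond joins C3 and C5, and another joins C1 and C7. The varied group sits on C3 itself, a reacting atom, and C5 carries hydrogen. C2-C3 and C8-C5 break. C3-C5 becomes the triple bond of the alkyne, `C#CC(F)(F)F` or `C#CF`. C8-C7 and C1-C2 rise to double bonds and C7-C1 drops to a single bond in the furan `c1ccoc1`.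

From these structures the forecaster reasoned that fluorine would sit badly on an alkyne carbon. The forecaster expected strong repulsion between the fluorine lone pairs and the pi systems at C3. Pulling C3 toward linearity should then cost the fluoro member extra energy at the barrier. The forecaster argued that the trifluoromethyl group would act from one atom away by induction alone. That group should also weaken C2-C3 and C8-C5 by pulling density out of the ring. The forecaster concluded that the trifluoromethyl member would have the lower barrier, and it guessed a size for the gap.

For the energies, barriers are counted from the reactant at its lowest located minimum; unless something else is named they are given in electronic energy, in the gas phase, at ωB97M-V/def2-TZVP//B3LYP-D3(BJ)/def2-SVP. The blind forecast that the trifluoromethyl member would have the lower barrier holds: the barrier in electronic energy above the reactant at its lowest located minimum at ωB97M-V/def2-TZVP//B3LYP-D3(BJ)/def2-SVP in the gas phase for the trifluoromethyl member, 41.0 kcal/mol, is lower than that for the fluoro member, 50.0 kcal/mol. The blind forecast of 3.0 kcal/mol for the gap by which the trifluoromethyl member would lie below the other, both barriers taken in electronic energy above the reactant at its lowest located minimum at ωB97M-V/def2-TZVP//B3LYP-D3(BJ)/def2-SVP in the gas phase, came out 6.0 kcal/mol too small. In the calculation, the barrier in electronic energy above the reactant at its lowest located minimum at ωB97M-V/def2-TZVP//B3LYP-D3(BJ)/def2-SVP in the gas phase of the trifluoromethyl member lies 9.0 kcal/mol below that of the fluoro member.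

Each member has its transition state, and the bond orders are of Wiberg's kind, in the IAO basis, at B3LYP-D3(BJ)/def2-SVP. The transition state is late in both members. The varied group stands on C3. The bond to ask about is then C2-C3. The share of its change in bond order that C2-C3 has made at the transition state of the fluoro member, 55%, is smaller than that at the transition state of the trifluoromethyl member, 61%. The other breaking bond, C8-C5, ends at C5, the neighbour of C3. The share of its change in bond order that C8-C5 has made at the transition state of the fluoro member, 70%, is larger than that at the transition state of the trifluoromethyl member, 60%. Within the two members, at the transition state of the fluoro member, C2-C3 is less advanced than C8-C5, while C2-C3 and C8-C5 are about equally far along at the transition state of the trifluoromethyl member. Over both bonds, the mean share of their change in bond order that the two breaking bonds have made at the transition state of the fluoro member, 63%, and that at the transition state of the trifluoromethyl member, 61%, are about the same. Evenness of the change is the next point, and the synchronicity at the transition state of the fluoro member, 0.88, is smaller than that at the transition state of the trifluoromethyl member, 1.00.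

The step ends at the separated alkyne and furan, and the reaction energy in electronic energy between the separate, relaxed molecules of the two sides at ωB97M-V/def2-TZVP//B3LYP-D3(BJ)/def2-SVP in the gas phase for the trifluoromethyl member, 21.4 kcal/mol, is lower than that for the fluoro member, 26.9 kcal/mol. The geometries carry barriers of their own, and the barrier in electronic energy above the reactant at its lowest located minimum at B3LYP-D3(BJ)/def2-SVP in the gas phase for the fluoro member, 43.5 kcal/mol, is higher than that for the trifluoromethyl member, 35.4 kcal/mol.

Does the share of its change in bond order made by C8-C5 go along with the barrier here?

In this pair the lower barrier in electronic energy above the reactant at its lowest located minimum at ωB97M-V/def2-TZVP//B3LYP-D3(BJ)/def2-SVP in the gas phase goes with the smaller share of its change in bond order that C8-C5 has made at the transition state.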